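At first sight the forecaster pictured a single chain with a conjugated unit at one end and a terminal alkene at the other. The step as drawn is `FC(F)(F)O/[C:2](=[CH:4]\COC[CH:8]=[CH2:7])[CH:1]=[CH2:6]>>FC(F)(F)O[C:2]1=[CH:1][CH2:6][CH2:7][C@H:8]2COC[C@@H:4]21`. As drawn, from left to right, this step is an intramolecular Diels-Alder reaction.

Read as a synthetic plan, the drawing turns an open chain into two rings in one step. On the left, C1 and C2 sit between two double bonds, one running from C1 to C6 and the other from C2 to C4. The trifluoromethoxy group stands on C2. From C4 the chain runs through a methylene, then the ether oxygen, then a second methylene to C8, and C8 is double-bonded to the terminal carbon C7. Two bonds form, C4-C8 and C6-C7. C2-C1 rises to a double bond, while C4-C2, C1-C6 and C8-C7 each drop to a single bond. The product has a six-membered carbon ring fused to a five-membered ring that holds the oxygen. The ether link comes through unchanged, and the trifluoromethyl group stays on its oxygen.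

The forecaster expected little electronic push from either partner. It reasoned that the alkene carried nothing to activate it and that the trifluoromethoxy group would be a weak donor at best. The barrier should therefore be that of a plain thermal reaction. The tether should lower it somewhat by holding the partners near each other. Fusing the five-membered ring trans should raise it, because that would force a more twisted approach.

The forecaster argued that the short link of three atoms would pull C4-C8 in. It reasoned that the more substituted end at C4 would help that bond along. C6-C7 between the two terminal methylenes was expected to trail. The forecaster judged that both partial bonds would still be long at the saddle point. It reasoned that the conjugated unit would have lost only part of its conjugation and that the pi bond of the alkene would be only partly broken. It concluded that the transition state would be central, resembling neither end of the path.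

Now the height of the climb. Here the level is ωB97M-V/def2-TZVP//B3LYP-D3(BJ)/def2-SVP in the gas phase, energies are told in electronic energy and a barrier is measured from the minimum at the reactant end of the path, save where something else is named. For this step the calculation gives a barrier that comes to 23.7 kcal/mol above the minimum at the reactant end of the path, in electronic energy at ωB97M-V/def2-TZVP//B3LYP-D3(BJ)/def2-SVP in the gas phase. The blind forecast of 26.0 kcal/mol for the barrier in electronic energy above the minimum at the reactant end of the path at ωB97M-V/def2-TZVP//B3LYP-D3(BJ)/def2-SVP in the gas phase lies 2.3 kcal/mol over the calculated value. The step closes with a reaction energy of -40.6 kcal/mol between the minima at the two ends of the path, in electronic energy at ωB97M-V/def2-TZVP//B3LYP-D3(BJ)/def2-SVP in the gas phase.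

Next comes the geometry of the saddle point, which has a trans ring fusion and a single imaginary frequency of 461i cm-1. Of the stretching of the two forming bonds in the imaginary mode, C4-C8 makes up 41%. On the tether side the optimised structure shows C4-C8 measuring 2.20 Å at the transition state, against C4-C8 measuring 1.53 Å at the product end of the path. The blind forecast of 2.15 Å for C4-C8 at the transition state is 0.05 Å shorter than the calculated value and counts as a hit. The other new bond stands as C6-C7 measuring 2.31 Å, against C6-C7 measuring 1.54 Å at the product end of the path. The blind forecast of 2.35 Å for C6-C7 at the transition state is 0.04 Å longer than the calculated value and counts as a hit. Side by side, C4-C8 at the transition state, 2.20 Å, is shorter than C6-C7, 2.31 Å.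

Lengths alone leave open how far the electrons have moved. The charges are IAO charges and the bond orders are of Wiberg's kind, in the IAO basis, at B3LYP-D3(BJ)/def2-SVP. Along the old conjugated unit stand C2-C1 with a bond order of 1.33 at the transition state, C4-C2 with a bond order of 1.44 and C1-C6 with a bond order of 1.54. The alkene has C8-C7 with a bond order of 1.54. The new bonds appear as C4-C8 with a bond order of 0.33 and C6-C7 with a bond order of 0.35. The path runs in one stage, and along the path C6-C7 and C4-C8 change together. C4-C8 stands at 34% of its change in bond order at the transition state, and C6-C7 stands at 35% of its change in bond order. At the transition state, C6-C7 and C4-C8 are about equally far along, with a synchronicity of 0.99 at the transition state. The two forming bonds have made 34% of their change in bond order on average at the transition state. The blind forecast that the transition state would be central does not hold: this is an early transition state.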